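`CC(=O)c1ccc([C@:6]2(C(F)(F)F)[CH2:4][C:8](=O)[O:3]2)cc1`

On C6 of this lactone sit a trifluoromethyl group and a benzene ring that carries an acetyl group para to C6: `CC(=O)c1ccc([C@:6]2(C(F)(F)F)[CH2:4][C:8](=O)[O:3]2)cc1>>CC(=O)c1ccc([C:6](C(F)(F)F)=[CH2:4])cc1.O=[C:8]=[O:3]`. As drawn, from left to right, this step is a loss of carbon dioxide from a beta-lactone ([2+2] cycloreversion to an alkene).

The lactone ring has four atoms: C6, C4, C8 and O3. C6 bears four different groups, namely O3, C4, the trifluoromethyl group and the aryl ring, and it is a stereocentre as drawn. C4 is a methylene carbon with two hydrogens, and it stands between C6 and C8. C8 is the carbonyl carbon of the lactone: it carries an oxygen by a double bond outside the ring, and single bonds to C4 and to the ring oxygen O3. O3 links C8 to C6. The molecule holds a second carbonyl group in the acetyl group, separated from the lactone by the benzene ring. None of the bonds of the acetyl group, the benzene ring or the trifluoromethyl group changes in this step.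

Two ring bonds break: C4-C8 and C6-O3. These two bonds share no atom, so the ring comes apart into two fragments, one holding C6 and C4, the other holding C8, O3 and the carbonyl oxygen. C4-C6 rises to a double bond, and O3-C8 rises to a double bond. The new alkene has its methylene end at C4, and C6 now bears the trifluoromethyl group and the acetyl-substituted aryl ring, with its stereocentre gone. C8 now bears two oxygens, each by a double bond, as carbon dioxide.

Gas phase, electronic energies, barriers from the reactant at its lowest located minimum; the geometries come from B3LYP-D3(BJ)/def2-SVP. From B3LYP-D3(BJ)/def2-SVP to ωB97M-V/def2-TZVP this step's barrier goes from 38.5 kcal/mol to 46.6 kcal/mol: by +8.1 kcal/mol. For that change the class's median is +6.4 kcal/mol over 166 steps computed alike; eight of ten lie between +4.3 kcal/mol and +8.0 kcal/mol; this step lies over the upper end of that span. The barrier at B3LYP-D3(BJ)/def2-SVP with the class's median added came within 2.1 kcal/mol of the barrier at ωB97M-V/def2-TZVP in eight of ten or more of these steps: allow for as much on a next step of the class. Tried on this step: 44.9 kcal/mol expected, 46.6 kcal/mol found at ωB97M-V/def2-TZVP: off by 1.7 kcal/mol, inside the allowance.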